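Let us start with what the forecaster had on the board: the two structures, the bonds that change, the level, the medium and the question asked, and no number of the calculation. We write the step out in full: `C[S:7]C.CC[C@@H:9](C)[Cl:8]>>CC[C@H:9](C)[S+:7](C)C.[Cl-:8]`. The step drawn here, read from left to right, is a bimolecular alkylation of a sulfide by an alkyl halide to a sulfonium salt. Partner A is `C[S:7]C`, which bears S7, and partner B is `CC[C@@H:9](C)[Cl:8]`, which bears Cl8 and C9.

Reading the drawing, we see S7 carrying two methyl groups, and we see C9 carrying a hydrogen, a methyl group, an ethyl group and Cl8. S7-C9 forms and C9-Cl8 breaks. The drawn product has a formal positive charge on S7, and Cl8 ends up as a free chloride ion.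

Now we retell the forecast, taking the barrier first. The forecaster reasoned that a weak neutral nucleophile and a secondary carbon should both push the barrier up. It reasoned that the polar medium should help by stabilising the charge-separated transition state. The forecaster concluded that weighing these two effects should give its figure, counted from the complex of the partners.

The geometry came next in its reasoning. The forecaster expected both partial bonds to be stretched at the saddle point. It reasoned that a weak neutral nucleophile and a good leaving group should shift the transition state toward the product side, but it was mistaken about the effect of a good leaving group, which by the Hammond postulate favours an earlier transition state. The forecaster argued that the secondary carbon would tolerate some carbocation character. It concluded that the carbon-chlorine bond should be considerably elongated, while the sulfur-carbon bond should be still long yet on its way. The forecaster concluded that the transition state would be late.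

Now we turn to the calculation, and we take geometry ahead of energy. Two reference lengths belong on the board: C9-Cl8 measuring 1.87 Å at the reactant end of the path and S7-C9 measuring 1.88 Å at the product end of the path. The saddle point has S7-C9 measuring 2.71 Å at the transition state, and the forecast of 2.45 Å for S7-C9 came out 0.26 Å too short. For the other bond, the optimised structure has C9-Cl8 measuring 2.57 Å. The forecast of 2.40 Å for C9-Cl8 came out 0.17 Å too short. The same structure carries an angle S7-C9-Cl8 of 151° at the transition state.

How far has each bond come? We need a yardstick for that: the charges are IAO charges and the bond orders are of Wiberg's kind, in the IAO basis, at B3LYP-D3(BJ)/ma-def2-SVP (with p functions on hydrogen). The saddle point has S7-C9 with a bond order of 0.27 at the transition state and C9-Cl8 with a bond order of 0.32. S7-C9 has covered 30% of the way to its product bond order, and C9-Cl8 has covered 66% of the way to its product bond order. On average the two forming and breaking bonds stand at 48% of their change in bond order. The blind forecast that the transition state would be late does not hold: the transition state is central. Between the two bonds, C9-Cl8 is further along than S7-C9 at the transition state. We also mark on the board that the path runs in one stage.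

Let us put the charges side by side. On the departing atom the calculation has a charge of -0.22 e on Cl8 at the reactant end of the path and a charge of -0.75 e on Cl8 at the transition state. The sulfur carries a charge of 0.04 e on S7 at the reactant end of the path and a charge of 0.20 e on S7 at the transition state. Across the two molecules, partner A has given up 0.22 e of charge at the transition state, and partner B has taken up 0.22 e of charge at the transition state.

We pause for the frontier orbitals. The gap from the HOMO of partner A to the LUMO of partner B at B3LYP-D3(BJ)/ma-def2-SVP (with p functions on hydrogen), 6.3 eV, is smaller than the gap from the HOMO of partner B to the LUMO of partner A at B3LYP-D3(BJ)/ma-def2-SVP (with p functions on hydrogen), 8.6 eV.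

Now we come to the energies, and we fix the convention for them: energies are given in electronic energy at ωB97M-V/def2-TZVP//B3LYP-D3(BJ)/ma-def2-SVP (with p functions on hydrogen) in a conductor-like polarizable continuum model of acetonitrile, unless something else is named, and a barrier is counted from the complex of the two partners; the geometries were optimised in that medium too. Distortion and interaction come next. The electronic distortion energy of partner A at B3LYP-D3(BJ)/ma-def2-SVP (with p functions on hydrogen) in a conductor-like polarizable continuum model of acetonitrile, 0.1 kcal/mol, is smaller than that of partner B, 23.1 kcal/mol. Next to that stands an electronic interaction energy of -10.1 kcal/mol between the two distorted partners at the transition state at B3LYP-D3(BJ)/ma-def2-SVP (with p functions on hydrogen) in a conductor-like polarizable continuum model of acetonitrile. Across the step the calculation has a -2.1 kcal/mol reaction energy in electronic energy between the minima at the two ends of the path at ωB97M-V/def2-TZVP//B3LYP-D3(BJ)/ma-def2-SVP (with p functions on hydrogen) in a conductor-like polarizable continuum model of acetonitrile.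

How high is the barrier over the range of functionals? On the geometries optimised at B3LYP-D3(BJ)/ma-def2-SVP (with p functions on hydrogen), the saddle point's and those of the minima on both sides, the barrier in electronic energy above the complex of the two partners in a conductor-like polarizable continuum model of acetonitrile comes to 16.9 kcal/mol at B3LYP-D3(BJ)/ma-def2-SVP (with p functions on hydrogen), 19.4 kcal/mol at B3LYP-D3(BJ)/def2-TZVP, 26.2 kcal/mol at M06-2X/def2-TZVP, 25.6 kcal/mol at ωB97X-D/def2-TZVP and 25.6 kcal/mol at ωB97M-V/def2-TZVP. The blind forecast of 27.0 kcal/mol for the barrier in electronic energy above the complex of the two partners at ωB97M-V/def2-TZVP//B3LYP-D3(BJ)/ma-def2-SVP (with p functions on hydrogen) in a conductor-like polarizable continuum model of acetonitrile came out 1.4 kcal/mol too high, which counts as a hit.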